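Two bonds have to be made in `O=C1CC[N+:9](=[CH2:5])[N-:6]1.N#CC[C:7]#[CH:4]>>N#CC[C:7]1=[CH:4][N:6]2C(=O)CC[N:9]2[CH2:5]1`: C5-C7 and N6-C4. As drawn, from left to right, this step is a 1,3-dipolar cycloaddition of an azomethine imine to an alkyne. The azomethine imine `[CH2:5]=[N+:9]1CCC(=O)[N-:6]1` is a five-membered ring of two adjacent nitrogen atoms, two methylene groups and a carbonyl carbon. N9 carries the formal positive charge and a double bond to the exocyclic methylene carbon C5. N6 carries the formal negative charge and is bonded to N9 and to the carbonyl carbon. The alkyne `[CH:4]#[C:7]CC#N` is terminal: C4 bears a hydrogen atom, and C7 bears a cyanomethyl group. The new bond C5-C7 joins the methylene carbon to the substituted alkyne carbon, and the new bond N6-C4 joins the negatively charged nitrogen to the terminal alkyne carbon. C5-N9 drops to a single bond, and C7-C4 is a double bond in the product `N#CC[C:7]1=[CH:4][N:6]2C(=O)CC[N:9]2[CH2:5]1`. There a new five-membered ring of C7, C4, N6, N9 and C5 shares the bond between the two nitrogen atoms with the original ring, and both nitrogen atoms are neutral. On geometries from B3LYP-D3(BJ)/def2-SVP throughout: electronic energies in the gas phase, with barriers from the separated molecules. -1.0 kcal/mol: by so much this step's barrier moves from M06-2X/def2-TZVP, 9.0 kcal/mol, to ωB97M-V/def2-TZVP, 8.0 kcal/mol. Its class, 392 steps computed alike, has a median of -1.1 kcal/mol for that change, with eight of ten from -1.6 kcal/mol to -0.5 kcal/mol: this step lies inside that span. What carries over to a next step computed alike is the barrier at M06-2X/def2-TZVP plus the class's median, with an allowance of 0.6 kcal/mol, as an estimate of the barrier at ωB97M-V/def2-TZVP: for eight of ten or more of the counted steps the allowance was enough. With nothing added this step's barrier at M06-2X/def2-TZVP lies 1.0 kcal/mol from the one at ωB97M-V/def2-TZVP; the class's median brings it to 7.9 kcal/mol, which is 0.1 kcal/mol off: within the allowance. This step belongs to the 392 steps counted.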